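What happens to this cycloaddition when the ether oxygen on the alkyne chain moves one carbon further from the triple bond?

Start with the drawing, here the ethoxy member as `C1C[N+:5]([O-:2])=[CH:4]C1.CCOC[C:9]#[CH:3]>>CCOC[C:9]1=[CH:3][O:2][N:5]2CCC[C@H:4]21`. The cyclic nitrone `C1C[N+:5]([O-:2])=[CH:4]C1` has O2 and C4, both attached to N5. The alkyne `CCOC[C:9]#[CH:3]` has its terminal carbon C3 and its internal carbon C9. The new bonds are C4-C9 and O2-C3, and the chain sits on C9. In the methoxymethyl member the alkyne is `[CH:3]#[C:9]CCOC`. Both members have a methylene on C9, and the change lies at the atom beyond it: oxygen in the ethoxy member, carbon in the methoxymethyl member.

The forecaster reasoned that the ether oxygen would withdraw mildly from the alkyne and make it slightly more reactive toward the nitrone. It expected that pull to decay with each added saturated carbon. The forecaster thought the ethoxy oxygen might also make a weak contact with the nitrone at the transition state. It concluded that the ethoxy member should have the lower barrier, and it guessed how wide the gap would be.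

Unless the sentence names something else, read every energy as electronic energy at ωB97M-V/def2-TZVP on geometries from B3LYP-D3(BJ)/def2-SVP in the gas phase and every barrier as measured from the separated molecules. On the direction, the blind forecast that the ethoxy member would have the lower barrier holds: the barrier in electronic energy above the separated molecules at ωB97M-V/def2-TZVP//B3LYP-D3(BJ)/def2-SVP in the gas phase for the ethoxy member, 12.8 kcal/mol, is lower than that for the methoxymethyl member, 16.8 kcal/mol. The blind forecast of 1.2 kcal/mol for the gap by which the ethoxy member would lie below the other, both barriers taken in electronic energy above the separated molecules at ωB97M-V/def2-TZVP//B3LYP-D3(BJ)/def2-SVP in the gas phase, came out 2.8 kcal/mol too small. Set side by side, the barrier in electronic energy above the separated molecules at ωB97M-V/def2-TZVP//B3LYP-D3(BJ)/def2-SVP in the gas phase of the ethoxy member lies 4.0 kcal/mol below that of the methoxymethyl member.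

Now look inside the two transition states, each with a ring of five reacting atoms. Bond orders are Wiberg bond orders in the IAO basis and charges are IAO charges, at B3LYP-D3(BJ)/def2-SVP. Take the two forming bonds in each member. C4-C9 and O2-C3 are about equally far along at the transition state of the ethoxy member, and C4-C9 and O2-C3 are about equally far along at the transition state of the methoxymethyl member. On the position along the path, the transition state is early in both members. Comparing the members atom by atom, the two members are about the same in the share of its change in bond order that C4-C9 has made, the share of its change in bond order that O2-C3 has made, the charge on C4, the charge on O2 and the charge on C3, all at the transition state.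

That leaves C9, the alkyne carbon carrying the chain: the charge on C9 at the transition state of the ethoxy member, -0.14 e, is more negative than that at the transition state of the methoxymethyl member, -0.11 e.

The step ends at the fused bicyclic product, drawn for the ethoxy member as `CCOCC1=CON2CCC[C@@H]12`. For that end of the path, the reaction energy in electronic energy between the separate, relaxed molecules of the two sides at ωB97M-V/def2-TZVP//B3LYP-D3(BJ)/def2-SVP in the gas phase for the methoxymethyl member, -48.2 kcal/mol, is higher than that for the ethoxy member, -51.5 kcal/mol.

Finally, here is a second pair of barriers to set beside the first: the barrier in electronic energy above the separated molecules at B3LYP-D3(BJ)/def2-SVP in the gas phase for the ethoxy member, 7.1 kcal/mol, is lower than that for the methoxymethyl member, 11.4 kcal/mol.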